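What happens, bond by bond, when this nitrile sulfide adds to this carbonyl group?

Good question, and we can take it slowly. Start with the bonds that have to be made in `FC(F)(F)[C:9]#[N+:4][S-:3].C[C:8](c1cccs1)=[O:2]>>C[C@:8]1(c2cccs2)[C:9](C(F)(F)F)=[N:4][S:3][O:2]1`: C9-C8 and S3-O2 form. Nothing breaks outright as drawn: C8-O2 drops to a single bond, and C9-N4 is drawn triple on the left and double on the right.

Now read the atoms one at a time. On the left, C9 carries the trifluoromethyl group and is joined to N4, and N4 is joined to S3; the formal plus charge sits on N4 and the formal minus charge on S3. In the other partner, C8 carries a methyl group and a thiophene ring, and it is double-bonded to O2. The trifluoromethyl group, the methyl group and the thiophene ring keep their own bonds as drawn.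

The product holds a five-membered ring. Walk round it and you meet C8, C9, N4, S3 and O2, and then C8 again. In that ring S3 is bonded to N4 and O2, and C9 is double-bonded to N4. C8 now has four different neighbours: the methyl group, the thiophene ring, C9 and O2.

The step drawn here, read from left to right, is a 1,3-dipolar cycloaddition of a nitrile sulfide to a carbonyl group. This way round is one of two ways in which these two partners could add; calculation alone does not settle which way such partners take in an experiment.

Before we follow the path, two conventions. Unless something else is named, barriers are counted from the complex of the two partners and given in electronic energy, in the gas phase, at B3LYP-D3(BJ)/def2-SVP. The bond orders are of Wiberg's kind, in the IAO basis and the charges are IAO charges.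

Now look at C9-C8 and S3-O2: 4% into the stretch of the path in which the bonds change, the electronic energy at B3LYP-D3(BJ)/def2-SVP in the gas phase stands at 9.8 kcal/mol above the complex of the two partners; C9-C8 is 2.52 Å long (bond order 0.06), S3-O2 is 2.70 Å long (0.04).

Where does the transition state lie? The transition state lies at 51% of the stretch of the path in which the bonds change. How high does it stand? The calculation gives a 22.1 kcal/mol barrier at B3LYP-D3(BJ)/def2-SVP in the gas phase, in electronic energy, above the complex of the two partners. Beside it stands a 22.2 kcal/mol barrier at ωB97M-V/def2-TZVP//B3LYP-D3(BJ)/def2-SVP in the gas phase, in electronic energy, above the complex of the two partners.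

How far have the two forming bonds come at the transition state? The two forming bonds have made 42% of their change in bond order at the transition state, on average: by that measure (under 40% early, over 60% late) it is central; where it lies on the way, in per cent of the stretch, is another measure. The path runs in one stage.

Now return to C9-C8 and S3-O2: 99% into the stretch of the path in which the bonds change, the electronic energy at B3LYP-D3(BJ)/def2-SVP in the gas phase stands at 0.6 kcal/mol below the complex of the two partners; C9-C8 is 1.59 Å long (bond order 0.91), S3-O2 is 1.89 Å long (0.78). The path goes on beyond the point at 99% of that stretch: the energy there is still 7.4 kcal/mol above the minimum at the product end of the path. Across the step the calculation finds a reaction energy of -8.0 kcal/mol at B3LYP-D3(BJ)/def2-SVP in the gas phase, in electronic energy, between the minima at the two ends of the path. B3LYP-D3(BJ)/def2-SVP puts this step's reaction energy too high: on the same geometries ωB97M-V/def2-TZVP gives -23.5 kcal/mol.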